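`C1CC1[N+:6](=[CH2:4])[O-:5].C[C:2]([N+](=O)[O-])=[CH2:9]`

What happens to the barrier of this cycloaddition when the group on N6 of the nitrone is changed?

Let us begin with the drawings, and with what stands on and beside the reacting atoms. In the nitrone, N6 carries O5, the methylene end C4 and one other group, and that group is all that varies. The alkene partner is the same each time, `[CH2:9]=[C:2](C)[N+](=O)[O-]`: C2 bears a methyl group and a nitro group, and C9 is a bare methylene end. Written out for the cyclopropyl member, the change is `C1CC1[N+:6](=[CH2:4])[O-:5].C[C:2]([N+](=O)[O-])=[CH2:9]>>C[C@:2]1([N+](=O)[O-])[CH2:4][N:6](C2CC2)[O:5][CH2:9]1`. C4-C2 forms and O5-C9 forms. C4-N6 drops to a single bond, and C2-C9 drops to a single bond. At the transition state of each member, the reacting atoms form a ring of five atoms.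

Now the group that varies. It is attached to N6 through a carbon atom, and N6 stands next to both C4 and O5. Three of the nitrones have a methylene on N6: `[CH2:4]=[N+:6]([O-:5])CC` with ethyl, `C=CC[N+:6](=[CH2:4])[O-:5]` with allyl and `[CH2:4]=[N+:6]([O-:5])CC(=O)OC` with (methoxycarbonyl)methyl. That methylene carries a methyl group, a vinyl group and an ester group, in this order. The fourth nitrone, `[CH2:4]=[N+:6]([O-:5])C1CC1`, has cyclopropyl, and the carbon on N6 belongs to a three-membered ring.

What might such a group do to the barrier? The forecaster reasoned that the nitrone would act as the electron-rich partner against the nitro-bearing alkene. It reasoned that a group pushing density into the nitrone should lower the barrier, and that a group pulling density away should raise it. To the forecaster, ethyl was a plain small donor that should give the lowest barrier. The forecaster argued that cyclopropyl would donate as well but would cost some room beside the forming ring, which should put it just above ethyl. The forecaster thought that the vinyl group of allyl would draw slightly on its methylene, and that this should make allyl a weaker donor and place it next. The forecaster expected that the ester would pull hardest on the nitrone and that its carbonyl dipole would be badly placed against the nitro group, which should give the highest barrier.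

Before any energy comes the convention: energies are given in electronic energy at ωB97M-V/def2-TZVP//B3LYP-D3(BJ)/def2-SVP in the gas phase, unless something else is named, and a barrier is counted from the separated molecules.

The blind forecast that the barriers would rise in the order the ethyl member, the cyclopropyl member, the allyl member and the (methoxycarbonyl)methyl member does not hold: in rising order of the barrier in electronic energy above the separated molecules at ωB97M-V/def2-TZVP//B3LYP-D3(BJ)/def2-SVP in the gas phase: the (methoxycarbonyl)methyl member, 4.7 kcal/mol, and the allyl member, 4.8 kcal/mol, about the same; the ethyl member, 6.0 kcal/mol; the cyclopropyl member, 7.9 kcal/mol.

The four members span a range of 3.2 kcal/mol between the lowest and the highest value of the barrier in electronic energy above the separated molecules at ωB97M-V/def2-TZVP//B3LYP-D3(BJ)/def2-SVP in the gas phase in the series. The optimisation itself supplies a second set of barriers, with a range of 4.8 kcal/mol between the lowest and the highest value of the barrier in electronic energy above the separated molecules at B3LYP-D3(BJ)/def2-SVP in the gas phase in the series.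

Now the reaction energies, taken in the order of the drawings. For the cyclopropyl member the calculation arrives at a reaction energy of -34.6 kcal/mol in electronic energy between the separate, relaxed molecules of the two sides at ωB97M-V/def2-TZVP//B3LYP-D3(BJ)/def2-SVP in the gas phase for the cyclopropyl member. Next comes a reaction energy of -33.6 kcal/mol in electronic energy between the separate, relaxed molecules of the two sides at ωB97M-V/def2-TZVP//B3LYP-D3(BJ)/def2-SVP in the gas phase for the ethyl member. Then there is a reaction energy of -35.5 kcal/mol in electronic energy between the separate, relaxed molecules of the two sides at ωB97M-V/def2-TZVP//B3LYP-D3(BJ)/def2-SVP in the gas phase for the allyl member. The fourth value is a reaction energy of -37.9 kcal/mol in electronic energy between the separate, relaxed molecules of the two sides at ωB97M-V/def2-TZVP//B3LYP-D3(BJ)/def2-SVP in the gas phase for the (methoxycarbonyl)methyl member.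

Does the reaction energy go along with the barrier here?

Among the four members, in every pair that differs in both, the lower barrier in electronic energy above the separated molecules at ωB97M-V/def2-TZVP//B3LYP-D3(BJ)/def2-SVP in the gas phase goes with the lower reaction energy between the separate, relaxed molecules of the two sides; in two further pairs the barrier differs though the reaction energy does not.

Turn now to the transition states themselves. For these, the charges are IAO charges and the bond orders are of Wiberg's kind, in the IAO basis, at B3LYP-D3(BJ)/def2-SVP. The transition state is central in all four members.

How far have the two new bonds come? On average the two forming bonds stand at 42% of their change in bond order at the transition state of the cyclopropyl member, and on average the two forming bonds stand at 41% of their change in bond order at the transition state of the ethyl member. On average the two forming bonds stand at 41% of their change in bond order at the transition state of the allyl member, and on average the two forming bonds stand at 41% of their change in bond order at the transition state of the (methoxycarbonyl)methyl member.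

One of the new bonds also has a computed length to compare. The optimised structures have O5-C9 measuring 1.92 Å at the transition state of the cyclopropyl member and O5-C9 measuring 1.91 Å at the transition state of the ethyl member. Beside them stand O5-C9 measuring 1.90 Å at the transition state of the allyl member and O5-C9 measuring 1.89 Å at the transition state of the (methoxycarbonyl)methyl member.

And how evenly do the bonds change? The calculation assigns a synchronicity of 0.87 at the transition state of the cyclopropyl member and a synchronicity of 0.82 at the transition state of the ethyl member. The remaining two members have a synchronicity of 0.80 at the transition state of the allyl member and a synchronicity of 0.78 at the transition state of the (methoxycarbonyl)methyl member.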